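`COC(C)(C)[CH:2]=[O+:5][BH-:4](C)C`

Question: how high is the barrier of the step below, and what does that number mean?

In the reactant, C2 carries one hydrogen and a quaternary carbon that bears a methoxy group and two methyl groups. O5 is doubly bonded to C2, carries a formal positive charge and is joined to B4. B4 carries H4, two methyl groups and a formal negative charge. The reaction as drawn is `COC(C)(C)[CH:2]=[O+:5][BH-:4](C)C>>COC(C)(C)[CH2:2][O:5][B:4](C)C`. As drawn, from left to right, this step is a hydride shift from boron to carbon in the Lewis adduct of a borane and a carbonyl compound. Read from left to right, H4-C2 forms, B4-H4 breaks and C2-O5 drops to a single bond.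

The forecaster reasoned that a charge-separated reactant should give way to a product of neutral atoms with a strong release of energy. It argued that a weak B4-H4 bond and a carbon-oxygen pi bond would be traded for a strong H4-C2 bond and a very strong boron-oxygen bond. The forecaster reasoned that the hydride should be delivered readily to a carbon with positive character from the coordination of O5 to boron. It thought that polarisation of B4-H4 toward hydrogen and a preorganised geometry should help as well. It reasoned that the two methyl groups on boron should raise the barrier slightly by making boron less Lewis acidic.

Here the level is ωB97M-V/def2-TZVP//B3LYP-D3(BJ)/def2-SVP in the gas phase, energies are told in electronic energy and a barrier is measured from the reactant at its lowest located minimum, save where something else is named. The calculation places the saddle point at a barrier of 11.7 kcal/mol at ωB97M-V/def2-TZVP//B3LYP-D3(BJ)/def2-SVP in the gas phase, in electronic energy, above the reactant at its lowest located minimum. The blind forecast of 8.0 kcal/mol for the barrier in electronic energy above the reactant at its lowest located minimum at ωB97M-V/def2-TZVP//B3LYP-D3(BJ)/def2-SVP in the gas phase turned out 3.7 kcal/mol too low.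

Now the kind of energy. Zero-point energy brings a barrier of 11.2 kcal/mol at ωB97M-V/def2-TZVP//B3LYP-D3(BJ)/def2-SVP in the gas phase, in electronic energy with zero-point energy, above the reactant at its lowest located minimum. Going from electronic energy to electronic energy with zero-point energy at B3LYP-D3(BJ)/def2-SVP in the gas phase moves the barrier, counted from the reactant at its lowest located minimum, by 0.5 kcal/mol: the two values count as about the same. Enthalpy gives a barrier of 10.7 kcal/mol at ωB97M-V/def2-TZVP//B3LYP-D3(BJ)/def2-SVP in the gas phase, in enthalpy, above the reactant at its lowest located minimum.

The free energy of activation is the difference in Gibbs free energy between the saddle point and the reactant, the quantity that enters the rate constant.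

The harmonic treatment yields a barrier of 12.7 kcal/mol at ωB97M-V/def2-TZVP//B3LYP-D3(BJ)/def2-SVP in the gas phase, in free energy (harmonic, 1 atm), above the reactant at its lowest located minimum. Going from electronic energy to free energy (harmonic, 1 atm) at B3LYP-D3(BJ)/def2-SVP in the gas phase moves the barrier, counted from the reactant at its lowest located minimum, by 1.0 kcal/mol: the two values count as about the same. Low modes after Grimme give a barrier of 12.1 kcal/mol at ωB97M-V/def2-TZVP//B3LYP-D3(BJ)/def2-SVP in the gas phase, in free energy (low modes after Grimme, 1 atm), above the reactant at its lowest located minimum. Going from electronic energy to free energy (low modes after Grimme, 1 atm) at B3LYP-D3(BJ)/def2-SVP in the gas phase moves the barrier, counted from the reactant at its lowest located minimum, by 0.4 kcal/mol: the two values count as about the same. The other standard state shows a barrier of 12.7 kcal/mol at ωB97M-V/def2-TZVP//B3LYP-D3(BJ)/def2-SVP in the gas phase, in free energy (harmonic, 1 M), above the reactant at its lowest located minimum and, with the Grimme treatment, a barrier of 12.1 kcal/mol at ωB97M-V/def2-TZVP//B3LYP-D3(BJ)/def2-SVP in the gas phase, in free energy (low modes after Grimme, 1 M), above the reactant at its lowest located minimum.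

Now the level of theory. Level after level on the same structures (the saddle point and the minima on both sides, from B3LYP-D3(BJ)/def2-SVP), the barrier in electronic energy above the reactant at its lowest located minimum in the gas phase reads 12.2 kcal/mol at B3LYP-D3(BJ)/def2-SVP, 14.0 kcal/mol at B3LYP/6-31G(d), 12.0 kcal/mol at B3LYP-D3(BJ)/6-31G(d), 10.7 kcal/mol at PBE0-D3(BJ)/def2-SVP and 11.7 kcal/mol at ωB97M-V/def2-TZVP. Three of these levels also have a shift against the level of the geometry. With B3LYP-D3(BJ)/def2-SVP as the reference, B3LYP/6-31G(d)//B3LYP-D3(BJ)/def2-SVP gives a barrier, counted from the reactant at its lowest located minimum, that is 1.8 kcal/mol higher, in electronic energy in the gas phase. Next, with B3LYP-D3(BJ)/def2-SVP as the reference, B3LYP-D3(BJ)/6-31G(d)//B3LYP-D3(BJ)/def2-SVP moves the barrier, counted from the reactant at its lowest located minimum, by no more than 0.2 kcal/mol, in electronic energy in the gas phase: the two values count as about the same. Finally, with B3LYP-D3(BJ)/def2-SVP as the reference, PBE0-D3(BJ)/def2-SVP//B3LYP-D3(BJ)/def2-SVP gives a barrier, counted from the reactant at its lowest located minimum, that is 1.5 kcal/mol lower, in electronic energy in the gas phase.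

The saddle point leads on to the product. The step ends with a reaction energy of -45.1 kcal/mol at ωB97M-V/def2-TZVP//B3LYP-D3(BJ)/def2-SVP in the gas phase, in electronic energy, between the minima at the two ends of the path. The geometry's level shows a reaction energy of -45.1 kcal/mol at B3LYP-D3(BJ)/def2-SVP in the gas phase, in electronic energy, between the minima at the two ends of the path. The calculation also has a reaction energy of -46.0 kcal/mol at ωB97M-V/def2-TZVP//B3LYP-D3(BJ)/def2-SVP in the gas phase, in electronic energy, between the reactant and the product, each at its lowest located minimum. The blind forecast of -32.0 kcal/mol for the reaction energy in electronic energy between the reactant and the product, each at its lowest located minimum at ωB97M-V/def2-TZVP//B3LYP-D3(BJ)/def2-SVP in the gas phase turned out 14.0 kcal/mol too high.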